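Look at the drawing first: `[O-][N+:6]([O-])=[C:9]1CCCC1.CC(C)[CH:4]=[O:3]>>CC(C)[C@@H:4]([C:9]1([N+:6](=O)[O-])CCCC1)[O-:3]`. The ring in the first molecule has five carbon atoms. One of those ring carbons, C9, is drawn with a double bond to N6, and N6 carries two oxygens. In the second molecule, C4 holds one hydrogen, a double bond to O3, and a carbon bearing two methyl groups. The step drawn here, read from left to right, is an addition of a nitronate to an aldehyde, the carbon-carbon step of the Henry reaction. Partner A is `[O-][N+:6]([O-])=[C:9]1CCCC1`, which bears N6 and C9, and partner B is `CC(C)[CH:4]=[O:3]`, which bears O3 and C4.

Comparing the two sides of the drawing, C9-C4 forms as the one new bond. C9-N6 drops to a single bond, and the bond from N6 to one of its oxygens rises to a double bond. C4-O3 drops to a single bond too, and O3 ends up with a negative charge. That leaves some plain questions. How close have C9 and C4 come at the saddle point? How much of the bond change has happened there? Which partner is giving electrons, and what does it cost to bend each one into shape?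

Charges are IAO charges and bond orders are Wiberg bond orders in the IAO basis, at B3LYP-D3(BJ)/ma-def2-SVP (with p functions on hydrogen). The optimised structure has C9-C4 measuring 1.86 Å at the transition state, alongside C9-C4 with a bond order of 0.59. The two bonds drawn double in the partners show C9-N6 with a bond order of 1.07 and C4-O3 with a bond order of 1.35. C9-C4 has made 72% of its change in bond order; the saddle point is late.

Now for the direction of electron flow. Partner A has given up 0.54 e of charge at the transition state, and partner B has taken up 0.54 e of charge at the transition state. The orbitals of the separate partners can be set beside that: the gap from the HOMO of partner B to the LUMO of partner A at B3LYP-D3(BJ)/ma-def2-SVP (with p functions on hydrogen), 7.7 eV, is larger than the gap from the HOMO of partner A to the LUMO of partner B at B3LYP-D3(BJ)/ma-def2-SVP (with p functions on hydrogen), 3.8 eV.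

Next come the energies. For these, unless something else is named, barriers are counted from the complex of the two partners and given in free energy (harmonic, 1 atm), in a conductor-like polarizable continuum model of dimethyl sulfoxide, at PBE0-D3(BJ)/def2-TZVP//B3LYP-D3(BJ)/ma-def2-SVP (with p functions on hydrogen); the geometries were optimised in that medium too. What does the bending cost? The electronic distortion energy of partner B at B3LYP-D3(BJ)/ma-def2-SVP (with p functions on hydrogen) in a conductor-like polarizable continuum model of dimethyl sulfoxide, 21.2 kcal/mol, is larger than that of partner A, 14.1 kcal/mol. The contact between the two bent partners brings an electronic interaction energy of -29.2 kcal/mol between the two distorted partners at the transition state at B3LYP-D3(BJ)/ma-def2-SVP (with p functions on hydrogen) in a conductor-like polarizable continuum model of dimethyl sulfoxide.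

How high is the climb for someone planning this addition? The calculation gives a barrier that comes to 11.4 kcal/mol in free energy (harmonic, 1 atm) above the complex of the two partners at PBE0-D3(BJ)/def2-TZVP//B3LYP-D3(BJ)/ma-def2-SVP (with p functions on hydrogen) in a conductor-like polarizable continuum model of dimethyl sulfoxide. And where does the step end? The path closes with a 9.2 kcal/mol reaction energy in free energy (harmonic, 1 atm) between the minima at the two ends of the path at PBE0-D3(BJ)/def2-TZVP//B3LYP-D3(BJ)/ma-def2-SVP (with p functions on hydrogen) in a conductor-like polarizable continuum model of dimethyl sulfoxide.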